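In `C[Se][C@@H]1C[C@H:9]2[N:5]=[CH:1][C@@H:4]1[N:3]=[N:7]2` the carbons C4 and C9 are the two bridgeheads, and three bridges of two atoms each run between them. One bridge is the nitrogen pair N3 and N7, drawn with a double bond between them; N3 sits on C4 and N7 sits on C9. A second bridge runs from C4 through C1 and N5 to C9, with a double bond drawn between C1 and N5. The third bridge holds two saturated carbons: the one bonded to C4 carries a methylselanyl group, and the one bonded to C9 is a methylene. The selenium thus stands two bonds from C4, while C9 has the methylene and N5 as its carbon and nitrogen neighbours in the other two bridges. Each of C1, C4 and C9 bears one hydrogen, and N3, N5 and N7 carry no substituent at all.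

The reaction as drawn is `C[Se][C@@H]1C[C@@H:9]2[N:7]=[N:3][C@H:4]1[CH:1]=[N:5]2>>C[Se][C@@H]1C[CH:9]=[N:5][CH:1]=[CH:4]1.[N:3]#[N:7]`. The step drawn here, read from left to right, is a retro-Diels-Alder loss of dinitrogen from the bicyclic adduct of an azine and an alkene.

Reading the two sides against each other, C4-N3 and N7-C9 break, so two bonds break and none forms. Taking N3 and N7 out of the bicycle leaves C4 and C9 joined through the other two bridges. The pair N3-N7 leaves as dinitrogen, `N#N`. C4-C1 rises to a double bond, C9-N5 rises to a double bond, and N5-C1 drops to a single bond. The organic product `C[Se][C@H]1C=CN=CC1` is a ring of six atoms, and the methylselanyl group stays on its carbon.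

Energies and bond orders now enter. Unless something else is named, an energy here is an electronic energy at B3LYP-D3(BJ)/def2-SVP in the gas phase, and a barrier is counted from the minimum at the reactant end of the path. The bond orders are of Wiberg's kind, in the IAO basis and the charges are IAO charges.

The two bonds to watch along the path are C4-N3 and N7-C9, the links that tie N3 and N7 to the bridgeheads. In the calculation, 2% into the stretch of the path in which the bonds change, the electronic energy at B3LYP-D3(BJ)/def2-SVP in the gas phase stands at 1.3 kcal/mol above the minimum at the reactant end of the path; C4-N3 is 1.59 Å long (bond order 0.87), N7-C9 is 1.56 Å long (0.88). Along the path the bonds change in one stage.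

Where does the transition state lie? The transition state comes at 27% of the stretch of the path in which the bonds change. How high does the path reach there? The calculation gives a barrier of 7.1 kcal/mol in electronic energy above the minimum at the reactant end of the path at B3LYP-D3(BJ)/def2-SVP in the gas phase, set beside a barrier of 10.7 kcal/mol in electronic energy above the minimum at the reactant end of the path at ωB97M-V/def2-TZVP//B3LYP-D3(BJ)/def2-SVP in the gas phase. How far have the bond changes come at this saddle point? Judged by how far the bond changes have come at the transition state, 38% on average (under 40% early, over 60% late), the transition state is early; the per cent of the stretch says where it lies on the way, which is another measure.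

The atoms to read there are again C4, N3, N7 and C9. 27% into the stretch of the path in which the bonds change, the electronic energy at B3LYP-D3(BJ)/def2-SVP in the gas phase stands at 7.1 kcal/mol above the minimum at the reactant end of the path; C4-N3 is 1.86 Å long (bond order 0.56), N7-C9 is 1.78 Å long (0.60). At 27% of that stretch the path is not yet at its end: the energy there lies 43.4 kcal/mol above the minimum at the product end of the path. The calculation finds a -36.3 kcal/mol reaction energy in electronic energy between the minima at the two ends of the path at B3LYP-D3(BJ)/def2-SVP in the gas phase for the step.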